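How does `[C-]#[N+]c1ccccc1C1CC1` turn into `N#Cc1ccccc1C1CC1` along its reaction path, where does the transition state lie, and how high is the barrier?

At the reactant end of the path stands the isocyanide, with its reacting atoms labelled in `c1cc[c:3]([N+:8]#[C-:1])c(C2CC2)c1`. The molecule holds a six-membered benzene ring and a three-membered cyclopropyl ring, joined to each other by a single bond. Four of the benzene carbons each carry a hydrogen, and the other two carry the substituents. One of these two is C3, which is bonded to N8. N8 is joined to C1 by a triple bond, and C1 is the terminal atom of the group, bonded to N8 alone. As drawn, N8 bears a formal positive charge and C1 a formal negative charge. The cyclopropyl group stands on the ring carbon next to C3.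

The other end of the step is the nitrile, labelled `c1cc[c:3]([C:1]#[N:8])c(C2CC2)c1`. Here C3 is bonded to C1, C1 is joined to N8 by a triple bond, and N8 is the terminal atom, bonded to C1 alone. Neither of these atoms bears a formal charge. Set side by side, the two structures show that two bonds change: C3-C1 forms and C3-N8 breaks. Both changes take place at one ring carbon, C3. C1 gains a partner there and N8 gives one up. A carbon-nitrogen triple bond is drawn in both structures, and both rings are drawn the same at the two ends.

The step drawn here, read from left to right, is a rearrangement of an isocyanide to a nitrile.

That leaves four open questions. Does the path run in one stage or in several? Do C3-C1 and C3-N8 change together or one after the other? Where does the transition state lie? How high is the barrier?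

The level is B3LYP-D3(BJ)/def2-SVP in the gas phase and the energies are given in electronic energy, unless something else is named; a barrier is counted from the minimum at the reactant end of the path. The bond orders are of Wiberg's kind, in the IAO basis.

The two distances at C3 are the things to watch along the path, with the energy beside them. In the calculation, at 24% of the stretch of the path in which the bonds change the electronic energy at B3LYP-D3(BJ)/def2-SVP in the gas phase is 31.6 kcal/mol above the minimum at the reactant end of the path, with C3-C1 at 2.05 Å (bond order 0.18), C3-N8 at 1.49 Å (0.86).

The number of stages comes next. The path runs in one stage.

Now to the sequence of the two bonds, each taken at the midpoint of its own change. C3-C1 reaches half of its change at 53% of the stretch of the path in which the bonds change, and C3-N8 reaches half of its change at 57% of that stretch.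

Where, then, is the saddle point between the two ends? The transition state lies at 64% of that stretch, and judged by how far the bond changes have come, the transition state is late.

How high that saddle point stands is the last of the open questions. The climb to the transition state comes out as a barrier in electronic energy above the minimum at the reactant end of the path at B3LYP-D3(BJ)/def2-SVP in the gas phase that comes to 42.1 kcal/mol. Beside it stands a barrier in electronic energy above the minimum at the reactant end of the path at ωB97M-V/def2-TZVP//B3LYP-D3(BJ)/def2-SVP in the gas phase that comes to 37.0 kcal/mol.

Beyond the saddle point, the same two distances at C3 and the energy are worth a second look. Next along the path, at 73% of the stretch of the path in which the bonds change the electronic energy at B3LYP-D3(BJ)/def2-SVP in the gas phase is 40.5 kcal/mol above the minimum at the reactant end of the path, with C3-C1 at 1.59 Å (bond order 0.80), C3-N8 at 1.93 Å (0.29). The point at 73% of that stretch is not the path's end: its energy stands 60.0 kcal/mol above the minimum at the product end of the path. The calculation gives a -19.5 kcal/mol reaction energy in electronic energy between the minima at the two ends of the path at B3LYP-D3(BJ)/def2-SVP in the gas phase.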